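Start with the groups on the drawing, `C[C:6]([CH:9]=[CH2:2])=[CH2:1].COC(=O)[CH:3]=[CH2:5]>>COC(=O)[C@@H:3]1[CH2:1][C:6](C)=[CH:9][CH2:2][CH2:5]1`: a methyl group sits on C6 of one molecule, and a methyl ester group sits on C3 of the other. As drawn, from left to right, this step is a Diels-Alder reaction.

Isoprene, `[CH2:2]=[CH:9][C:6](=[CH2:1])C`, is the diene, with the carbon chain C1, C6, C9, C2. C1 and C2 are its two methylene ends, and C9 carries one hydrogen. Methyl acrylate, `[CH2:5]=[CH:3]C(=O)OC`, has a methylene end at C5, double-bonded to C3, and C3 carries one hydrogen beside the ester group. The one product, `COC(=O)[C@H:3]1[CH2:5][CH2:2][CH:9]=[C:6](C)[CH2:1]1`, is a cyclohexene with a six-membered carbon ring. On the product side, C2-C5 forms, joining a methylene end of the diene to the methylene end of the acrylate. C1-C3 forms as well, joining the other diene end to the carbon with the ester group. Three drawn double bonds are gone: C6-C1 drops to a single bond, C2-C9 drops to a single bond, and C5-C3 drops to a single bond. C9-C6 rises to a double bond, the one double bond of the new ring. In that ring, C1 stands between C3 and C6. C3 is drawn as a stereocentre, in one of its two mirror forms.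

Only the level of the energy changes: the geometries are those of B3LYP-D3(BJ)/def2-SVP; the energies are electronic, in the gas phase; reaction energies are differences between the separate, relaxed molecules of the two sides. For this step the calculation gives a reaction energy of -47.0 kcal/mol at B3LYP-D3(BJ)/def2-SVP and of -38.5 kcal/mol at B3LYP-D3(BJ)/def2-TZVP; that is a shift of +8.5 kcal/mol. In this class, with 4,069 steps counted, the shift has a median of +7.6 kcal/mol, eight of ten from +5.0 kcal/mol to +8.9 kcal/mol; this step, one of those counted, lies inside that span. Given a further step of the class, add 7.6 kcal/mol to the value at B3LYP-D3(BJ)/def2-SVP, and the result estimates its reaction energy at B3LYP-D3(BJ)/def2-TZVP, with a margin of 2.6 kcal/mol (how far the span above reaches from its median); the margin is on the shift between the two levels alone, not on how accurate either level is. On this step: -47.0 kcal/mol plus 7.6 kcal/mol gives -39.4 kcal/mol; the value computed at B3LYP-D3(BJ)/def2-TZVP is -38.5 kcal/mol; the difference, 0.9 kcal/mol, is inside the margin.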